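Which bonds have to be made and broken in `CS[C:2](=O)[O:3]/[CH:7]=[CH:9]\[CH:1]=[N:6]\C>>CS[C:2](=O)[N:6](C)/[CH:1]=[CH:9]\[CH:7]=[O:3]`? N6-C2 forms and O3-C2 breaks. The step drawn here, read from left to right, is a 1,5-shift of an acyl group from oxygen to nitrogen.

Look at the left side now. What is the reactant? It holds a chain of five atoms, O3, C7, C9, C1 and N6, and you can count them off along the drawing. At one end stands O3, a single-bonded oxygen that joins C7 to C2. C2 is the carbonyl carbon of the acyl group: besides O3 it bears a doubly bonded oxygen and a methylsulfanyl group. C7 and C9 each carry one hydrogen and share a double bond, drawn with O3 and C1 on the same side of it. C1 also carries one hydrogen and is joined by a double bond to N6, an imine nitrogen, and N6 bears a methyl group.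

What else changes in the same step? Four bonds of the chain. C7-O3 rises to a double bond and C9-C7 drops to a single bond. C1-C9 rises to a double bond and N6-C1 drops to a single bond. The carbonyl oxygen on C2, the methylsulfanyl group and the methyl group on N6 stay bonded as they were.

And what do you have on the right? The new bond N6-C2 gives N6 three single bonds, to C2, C1 and its methyl group. C7 now ends the chain as an aldehyde carbon, bearing its hydrogen and a double bond to O3. The double bond C1-C9 is drawn with N6 and C7 on the same side of it.

Barriers from the reactant at its lowest located minimum, in electronic energy, in the gas phase, on geometries optimised at B3LYP-D3(BJ)/def2-SVP. From B3LYP/def2-SVP to B3LYP-D3(BJ)/def2-SVP this step's barrier goes from 15.7 kcal/mol to 12.0 kcal/mol: by -3.7 kcal/mol. Its class, 96 steps computed alike, has a median of -2.5 kcal/mol for that change, with eight of ten from -4.8 kcal/mol to -0.6 kcal/mol: this step lies inside that span. Add the class's median to a barrier at B3LYP/def2-SVP: in eight of ten or more of these steps the sum lay within 2.3 kcal/mol of the barrier at B3LYP-D3(BJ)/def2-SVP; on a next step of the class allow for as much. This step's own sum, 13.2 kcal/mol, misses its barrier at B3LYP-D3(BJ)/def2-SVP by 1.2 kcal/mol: within the allowance; taken as it is, the barrier at B3LYP/def2-SVP misses that at B3LYP-D3(BJ)/def2-SVP by 3.7 kcal/mol; this step is one of the 96 steps counted.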